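`CC1(O)C[O:9][CH2:1]1`

The reacting carbon C1 carries two hydrogens, H1a and H1b, and its neighbour in the ring is the oxygen O9, as the step is drawn: `CC1(O)C[O:9][CH2:1]1>>C[C@@]1(O)C[O+:9]=[C-:1]1.[H][H]`. A class means here the same pattern of bonds that form, break or change their order, between the same elements; its members are steps of two public data sets, computed anew.

The reactant `CC1(O)C[O:9][CH2:1]1` is an oxetane: a four-membered ring of three carbons and one oxygen. The ring carbon across from the oxygen bears a methyl group and a hydroxyl group. C1 is one of the two ring methylene groups, bonded to O9 and to that substituted carbon. The other ring methylene group links O9 to the same substituted carbon. Beyond its two hydrogens, C1 carries nothing outside the ring, and O9 is bonded to its two ring carbons alone. The methyl and hydroxyl groups stand on the neighbouring ring carbon, one bond away from C1, and none of their atoms is among the named atoms.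

The bonds to hydrogen change at C1: C1-H1a breaks, C1-H1b breaks, and H1a-H1b forms, so both hydrogens leave the same carbon as one molecule of dihydrogen, `[H][H]`. At the saddle point C1, H1a and H1b form a three-membered ring, and C1-O9 lies outside that ring. C1-O9 rises to a double bond. The organic product `C[C@]1(O)[C-:1]=[O+:9]C1` keeps the four-membered ring. New in it is a bare C1, stripped of its hydrogens, with a formal negative charge, double-bonded to O9, which carries a formal positive charge.

Gas phase, electronic energies, barriers from the minimum at the reactant end of the path; the geometries come from B3LYP-D3(BJ)/def2-SVP. At B3LYP/def2-SVP this step's barrier is 89.9 kcal/mol, at B3LYP-D3(BJ)/def2-SVP 89.3 kcal/mol: a move by -0.6 kcal/mol. Its class, 75 steps computed alike, has a median of -0.7 kcal/mol for that change, with eight of ten from -0.9 kcal/mol to -0.5 kcal/mol: this step lies inside that span. For a next step of this class computed alike: add the class's median to the barrier at B3LYP/def2-SVP and allow for 0.2 kcal/mol: in eight of ten or more of these steps the sum lay that near the barrier at B3LYP-D3(BJ)/def2-SVP. For this step too the sum came within the allowance: 89.2 kcal/mol, 0.1 kcal/mol from its barrier at B3LYP-D3(BJ)/def2-SVP; taken as it is, the barrier at B3LYP/def2-SVP misses that at B3LYP-D3(BJ)/def2-SVP by 0.6 kcal/mol; this step is itself among the 75 steps counted.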